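Exam question: for the step `C/[CH:7]=[CH:3]\C.[H]/N=[N:4]\[NH:9]C>>[H]/N=[N:4]\[CH:3](C)[CH:7](C)[NH:9]C`, how high is the barrier at each level of theory on hand, and how far apart do these levels put it?

The ring in which the bonds change holds four atoms at the saddle point: N9, C7, C3 and N4. Around this ring N9-C7 forms, N4-C3 forms, N9-N4 breaks and C3-C7 drops to a single bond. Read from the drawn structures, the nitrogen that carries the methyl group leaves N4 and ends on C7, while N4 keeps its double bond to the terminal nitrogen and ends on C3. Each of the two carbons keeps its own methyl group.

The saddle point and the minima on both sides were optimised at B3LYP-D3(BJ)/def2-SVP in the gas phase. Every other level here is a single point on those geometries. What barrier does each level give for this one saddle point? How far does each single point lie from the number on the geometry's own level? What does the dispersion term contribute?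

What follows is electronic energy at B3LYP-D3(BJ)/def2-SVP in the gas phase wherever nothing else is named, with each barrier counted from the separated molecules.

In the calculation, the optimised saddle point of the step from `C/C=C\C` and `[H]/N=N\NC` to `[H]/N=N\C(C)C(C)NC` carries a 58.0 kcal/mol barrier in electronic energy above the separated molecules at B3LYP-D3(BJ)/def2-SVP in the gas phase.

The first single point leaves out the dispersion term and stays on the same basis set. Its result is a 65.0 kcal/mol barrier in electronic energy above the separated molecules at B3LYP/def2-SVP//B3LYP-D3(BJ)/def2-SVP in the gas phase.

The second single point takes another functional and another basis set. Its result is a 69.4 kcal/mol barrier in electronic energy above the separated molecules at M06-2X/def2-TZVP//B3LYP-D3(BJ)/def2-SVP in the gas phase.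

Now come the shifts against the geometry's own level, in the same order. Taking the dispersion term first, at B3LYP-D3(BJ)/def2-SVP, in electronic energy, the D3(BJ) dispersion term lowers the barrier, counted from the separated molecules, by 7.0 kcal/mol. For the second single point, going from B3LYP-D3(BJ)/def2-SVP to M06-2X/def2-TZVP//B3LYP-D3(BJ)/def2-SVP, in electronic energy in the gas phase, raises the barrier, counted from the separated molecules, by 11.4 kcal/mol.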